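`C[C:1](C)=[O+:9][O-:5].N#Cc1cccc(C[NH2:2])c1`

Take nothing on trust and begin with what is drawn. C1 carries two methyl groups and a double bond to O9. O9 bears a positive formal charge, and O5, bonded to O9 alone, bears a negative one. N2 carries two hydrogens, H2 among them, and a methylene group, and that methylene group sits on a benzene ring with a cyano group meta to it. The reaction as drawn is `C[C:1](C)=[O+:9][O-:5].N#Cc1cccc(C[NH2:2])c1>>C[C:1](C)([O:9][OH:5])[NH:2]Cc1cccc(C#N)c1`.

As drawn, from left to right, this step is an addition of an N-H bond across a carbonyl oxide.

Now read the two sides against each other. C1-N2 forms, O5-H2 forms, N2-H2 breaks, and C1-O9 drops to a single bond. On the right C1 holds its two methyl groups, O9 and N2, which makes four neighbours. N2 keeps the methylene group and one hydrogen, and O9 and O5 carry no formal charge. O5 had no hydrogen on the left, and the drawing gives it H2, taken from N2. The drawing leaves open where the transition state lies and in what order these bonds change.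

Figures are needed for that, and their terms come first: what follows is electronic energy at B3LYP-D3(BJ)/def2-SVP in the gas phase, with each barrier counted from the complex of the two partners, wherever nothing else is named. Bond orders are Wiberg bond orders in the IAO basis.

Keep an eye on N2, which has to reach C1, and on H2, which has to reach O5. How far apart are these atoms at the first point worth checking? At 25% of the stretch of the path in which the bonds change, the electronic energy at B3LYP-D3(BJ)/def2-SVP in the gas phase is 5.1 kcal/mol above the complex of the two partners, with C1-N2 at 2.13 Å (bond order 0.30), O5-H2 at 1.87 Å (0.10), N2-H2 at 1.04 Å (0.82).

Is that already the top of the climb? Where does the transition state lie? 28% of the stretch of the path in which the bonds change lies before the transition state.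

How high is it, then? The calculation gives a barrier that comes to 5.2 kcal/mol above the complex of the two partners, in electronic energy at B3LYP-D3(BJ)/def2-SVP in the gas phase. Beside it stands a barrier that comes to 4.5 kcal/mol above the complex of the two partners, in electronic energy at ωB97M-V/def2-TZVP//B3LYP-D3(BJ)/def2-SVP in the gas phase.

How much of the change in bond order has happened at that saddle point? At the transition state the three forming and breaking bonds stand, on average, at 16% of their change in bond order; under 40% counts as early and over 60% as late, so it is early; the per cent of the stretch measures something else, the place on the way.

Which of the two new bonds has come further there, C1-N2 or O5-H2? At the transition state, C1-N2 is further along than O5-H2.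

And what of N2-H2, the bond that breaks: does it keep pace with C1-N2? C1-N2 is further along than N2-H2 at the transition state.

The path runs in one stage.

Do the bonds change together or one after the other? Along the path N2-H2 lags behind C1-N2, and along the path O5-H2 and N2-H2 change together.

A sceptic wants places on the path for that claim. At what place does each bond reach half of its change? C1-N2 reaches half of its change at 47% of the stretch of the path in which the bonds change, while N2-H2 reaches half of its change at 73% of that stretch.

Back to H2, then, and to N2 and O5 on either side of it. What do C1-N2, O5-H2 and N2-H2 show at the middle of the stretch? At 50% of the stretch of the path in which the bonds change, the electronic energy at B3LYP-D3(BJ)/def2-SVP in the gas phase is 3.8 kcal/mol above the complex of the two partners, with C1-N2 at 1.89 Å (bond order 0.53), O5-H2 at 1.67 Å (0.17), N2-H2 at 1.08 Å (0.73).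

At 50% of that stretch the path is not yet at its end: the energy there lies 31.5 kcal/mol above the minimum at the product end of the path. The whole step comes to a reaction energy of -27.7 kcal/mol between the minima at the two ends of the path, in electronic energy at B3LYP-D3(BJ)/def2-SVP in the gas phase.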